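The groups at the reacting atoms can be read off the two molecules as drawn. The azide `CC[N:4]=[N+:2]=[N-:1]` carries an ethyl group on N4, one end of its chain of three nitrogens; N2, the central atom, has a formal positive charge, and the terminal N1 has a formal negative charge and bears no substituent. The alkyne `C[C:8]#[C:7]c1ccccn1` bears a methyl group on C8 and, on C7, a pyridine ring joined through the ring carbon next to the ring nitrogen. The step as drawn is `CC[N:4]=[N+:2]=[N-:1].C[C:8]#[C:7]c1ccccn1>>CC[n:4]1[n:2][n:1][c:7](-c2ccccn2)[c:8]1C`. As drawn, from left to right, this step is a 1,3-dipolar cycloaddition of an azide to an alkyne. Two bonds form: N4-C8 joins the ethyl-bearing nitrogen to the methyl-bearing alkyne carbon, and N1-C7 joins the terminal nitrogen to the pyridine-bearing carbon. At the saddle point the reacting atoms form a ring of five atoms. The product `CC[n:4]1[n:2][n:1][c:7](-c2ccccn2)[c:8]1C` is a triazole with a new five-membered ring, in which N4 bears the ethyl group, C8 the methyl group and C7 the pyridine ring. Of that ring's bonds, N4-N2 and N2-N1 are drawn double in the azide, and C8-C7 is drawn triple in the alkyne. In this class two molecules meet at the saddle point; level, geometries and harmonic frequencies: B3LYP-D3(BJ)/def2-SVP, gas phase; both barriers count from the separated molecules. The energy that vibrations keep at absolute zero, the zero-point energy, differs between starting point and saddle point: that difference is added to the electronic barrier. This step's barrier: 14.9 kcal/mol in electronic energy, 15.7 kcal/mol with zero-point energy; the correction is +0.8 kcal/mol. Counted over 177 of the class's steps, the correction has a median of +0.7 kcal/mol; the middle four fifths reach from +0.5 kcal/mol to +0.9 kcal/mol; the step told here lies inside that range. For a further step of the class: its electronic barrier plus 0.7 kcal/mol, margin 0.2 kcal/mol: enough in at least four of five counted steps. Tried on this step: 14.9 kcal/mol and 0.7 kcal/mol add up to 15.6 kcal/mol; the calculation gives 15.7 kcal/mol: 0.1 kcal/mol off, inside the margin.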